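Before anything changes there is one open chain, drawn on the left of `[H]/N=[C:1](C)\[N:3]=[C:9](\C)[O:4]C>>[H]/N=[C:1](/C)[O:4]C.C[C:9]#[N:3]`: an imine carbon with a methyl group and an N-H end, joined through nitrogen to a second carbon that holds a methyl group and a methoxy group. On the right stand a methyl imidate and acetonitrile. C1-O4 forms, while C1-N3 and C9-O4 break, through a ring of four reacting atoms. In the calculation, at the product end of the path the product molecules lie side by side in one complex.

Bond by bond, the Wiberg order (IAO basis, at B3LYP-D3(BJ)/def2-SVP) at the reactant end of the path, then at the transition state, then at the product end: C1-O4 0.01, 0.45, 1.04; C1-N3 1.10, 0.35, 0.00; C9-O4 1.08, 0.43, 0.00; C9-N3 1.77, 2.35, 2.88. C1-N3 is the single bond from the imine carbon to the chain nitrogen, and C1-O4 is the new link from that carbon to the methoxy oxygen; of the bonds that form or break, C1-N3, which breaks, has come furthest at the transition state, 68% of its change in bond order, and C1-O4, which forms, least, 43%. C9-O4 is the bond that holds the methoxy group on the carbon destined for the nitrile. The transition state has a single imaginary frequency of 679i cm-1; of the stretching of the three forming and breaking bonds in that mode C9-O4 makes up the largest share, 44%.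

Again reactant end, transition state, product end of the path: the labelled atoms' IAO charges, at B3LYP-D3(BJ)/def2-SVP, in e: C1 0.27, 0.38, 0.35; N3 -0.34, -0.36, -0.25; C9 0.36, 0.26, 0.14; O4 -0.33, -0.42, -0.36. C1 is the carbon that keeps its methyl group and its N-H imine end on both sides of the arrow, and the largest shift toward positive charge among the labelled atoms on the way to the transition state is C1's: 0.11 e. Taken together, the labelled atoms bear more charge, whatever its sign, at the transition state than at either end of the path. Two of the changing bonds end at C1, one to the departing nitrogen and one to the arriving oxygen. The Wiberg orders of an atom's own changing bonds, summed at the reactant end of the path, then at the transition state, then at the product end: C1 (C1-O4 and C1-N3): 1.11, 0.80, 1.04, with its lowest value at the transition state. For the handover of the methoxy group from C9 to C1 the computed path shows a barrier of 69.9 kcal/mol in electronic energy above the minimum at the reactant end of the path at ωB97M-V/def2-TZVP//B3LYP-D3(BJ)/def2-SVP in the gas phase.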